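Look at the two molecules as drawn before you think about any energy. The first is `CC(=O)[N-:8][N+:7](C)=[CH2:1]`. C1 is a methylene end, doubly bonded to N7, which carries a methyl group and a formal positive charge. N7 is bonded to N8, which carries the formal negative charge and an acetyl group. The second molecule is `C[C:2]#[C:4]Br`, a triple bond between C2 and C4, with a methyl group on C2 and a bromine atom on C4.

What has to happen to reach `CC(=O)[N:8]1[N:7](C)[CH2:1][C:2](C)=[C:4]1Br`? C1-C2 forms and N8-C4 forms. C1-N7 drops to a single bond, and C2-C4 drops to a double bond. Count the atoms of the product ring as drawn: two nitrogens and three carbons, so the ring has five members. The bromine ends up on the carbon next to the acylated nitrogen, the methyl group on the carbon next to the methylene.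

Now the question that concerns us today. How high is the barrier of this step, and how far does the answer depend on the level at which you ask? All structures, the saddle point and the minima on both sides, were optimised at B3LYP-D3(BJ)/def2-SVP; every other level is a single point on them. One convention comes in here: unless something else is named, an energy here is an electronic energy at B3LYP-D3(BJ)/def2-SVP in the gas phase, and a barrier is counted from the separated molecules.

At the geometry's own level you find an 8.6 kcal/mol barrier in electronic energy above the separated molecules at B3LYP-D3(BJ)/def2-SVP in the gas phase. And where does the step end? The product side gives a -63.6 kcal/mol reaction energy in electronic energy between the separate, relaxed molecules of the two sides at B3LYP-D3(BJ)/def2-SVP in the gas phase.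

Keep the basis set and take another hybrid with the same correction term. What comes out? For the climb you get an 8.3 kcal/mol barrier in electronic energy above the separated molecules at PBE0-D3(BJ)/def2-SVP//B3LYP-D3(BJ)/def2-SVP in the gas phase. As for the shift, in electronic energy in the gas phase, the change from B3LYP-D3(BJ)/def2-SVP to PBE0-D3(BJ)/def2-SVP//B3LYP-D3(BJ)/def2-SVP moves the barrier, counted from the separated molecules, by 0.3 kcal/mol, which counts as about the same. The product side here has a -72.1 kcal/mol reaction energy in electronic energy between the separate, relaxed molecules of the two sides at PBE0-D3(BJ)/def2-SVP//B3LYP-D3(BJ)/def2-SVP in the gas phase.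

Next in the row, still with that basis set, the computed value is a 12.2 kcal/mol barrier in electronic energy above the separated molecules at ωB97X-D/def2-SVP//B3LYP-D3(BJ)/def2-SVP in the gas phase. Against our starting level, in electronic energy in the gas phase, the change from B3LYP-D3(BJ)/def2-SVP to ωB97X-D/def2-SVP//B3LYP-D3(BJ)/def2-SVP raises the barrier, counted from the separated molecules, by 3.6 kcal/mol. The same single points yield a -69.2 kcal/mol reaction energy in electronic energy between the separate, relaxed molecules of the two sides at ωB97X-D/def2-SVP//B3LYP-D3(BJ)/def2-SVP in the gas phase.

The remaining level changes the basis set as well. What does it say of the saddle point? You read a 14.2 kcal/mol barrier in electronic energy above the separated molecules at M06-2X/def2-TZVP//B3LYP-D3(BJ)/def2-SVP in the gas phase. For the two sides it has a -59.1 kcal/mol reaction energy in electronic energy between the separate, relaxed molecules of the two sides at M06-2X/def2-TZVP//B3LYP-D3(BJ)/def2-SVP in the gas phase. And the shift: in electronic energy in the gas phase, the change from B3LYP-D3(BJ)/def2-SVP to M06-2X/def2-TZVP//B3LYP-D3(BJ)/def2-SVP raises the barrier, counted from the separated molecules, by 5.7 kcal/mol.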